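Which bonds change between the labelled atoms in the step `C[C@H:4]1[CH:1]=[C:8](C2CC2)[CH2:5][C:7](=O)[O:3]1>>C/[CH:4]=[CH:1]/[C:8](C1CC1)=[CH2:5].O=[C:7]=[O:3]`, and how high is its barrier? As drawn, from left to right, this step is a retro-hetero-Diels-Alder loss of carbon dioxide from a 3,6-dihydro-2-pyranone to a diene. In the reactant, C4 carries a methyl group and one hydrogen and is the one stereocentre. C4 is bonded to the ring oxygen O3 and to C1, a carbon with one hydrogen. C8 carries a cyclopropyl group and is joined to C1 by the ring double bond. C5 is a methylene group between C8 and C7, and C7 is the carbonyl carbon of the ester group, bonded to O3. These six atoms make up a six-membered ring. Two bonds break: C5-C7 and C4-O3. O3-C7 rises to a double bond, and C7 departs with both of its oxygens as carbon dioxide, `O=C=O`. C5-C8 rises to a double bond, C1-C4 rises to a double bond, and C8-C1 drops to a single bond. The four carbons C5, C8, C1 and C4 make up the diene `[CH2:5]=[C:8](/[CH:1]=[CH:4]/C)C1CC1`, with C5 as its methylene end. The stereocentre at C4 is gone there, and the double bond C1-C4 is drawn with the methyl group and C8 trans. The level is B3LYP-D3(BJ)/def2-SVP throughout, and the kind of energy is electronic; nothing was optimised in a solvent model: the gas-phase geometries are kept, and the energy in such a model is computed on them as they are; as its zero a barrier has the reactant at its lowest located minimum. This step has a barrier of 30.5 kcal/mol in the gas phase and one of 26.4 kcal/mol in a conductor-like polarizable continuum model of acetonitrile: the change of medium shifts the barrier by -4.1 kcal/mol. Across the 493 steps counted in this class, the shifts centre on a median of -2.4 kcal/mol, with eight of ten inside -4.2 kcal/mol to -0.8 kcal/mol; this step belongs to those counted and lies within that span. Where a further step of this class comes in, to get the barrier in the conductor-like model of acetonitrile, take 2.4 kcal/mol off the one in the gas phase, the margin being 1.8 kcal/mol, the span's greatest distance from the median; the margin speaks of the shift alone and leaves open whether the continuum model is right; at 1.8 kcal/mol the margin is over half of the median's 2.4 kcal/mol: the rule says which way the barrier shifts rather than how far. On the present step 30.5 kcal/mol less 2.4 kcal/mol comes out at 28.1 kcal/mol; the barrier computed in the conductor-like model of acetonitrile is 26.4 kcal/mol, so that 1.7 kcal/mol lies between the two, inside the margin; with nothing taken off the gap would be 4.1 kcal/mol.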